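`COC(=O)[N:7]=[N+:4]=[N-:8].COC(=O)OC[C:9]#[CH:2]>>COC(=O)OC[c:9]1[n:8][n:4][n:7](C(=O)OC)[cH:2]1`

`COC(=O)[N:7]=[N+:4]=[N-:8].FC(F)C[C:9]#[CH:2]>>COC(=O)[n:7]1[n:4][n:8][c:9](CC(F)F)[cH:2]1`

The two reactions drawn here belong to one class: read from left to right, each is a 1,3-dipolar cycloaddition of an azide to an alkyne.

One group is swapped between these two reactions, and that is the whole change: the methoxycarbonyloxy member carries a methoxycarbonyloxy group on the side chain of the alkyne, and the difluoromethyl member carries a difluoromethyl group in that spot. Each alkyne is terminal. C2 is the end carbon and holds the hydrogen; C9 is the inner carbon and holds a methylene carbon. The swapped group sits on that methylene carbon, one atom removed from C9, which gains a bond. In the methoxycarbonyloxy member the group is joined through its single-bonded oxygen; in the difluoromethyl member it is joined through a carbon that holds two fluorines and a hydrogen.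

The azide is the same molecule in both reactions: a chain of three nitrogens, N7, N4 and N8, with a methoxycarbonyl group on N7 and N8 free at the other end.

In both members two bonds form: N7-C2 and N8-C9. The drawing shows no bond breaking; the atoms of C2-C9 and N4-N8 stay joined and stand inside the new ring. Each product has a five-membered triazole ring, with three nitrogens and two carbons in a row. The methoxycarbonyl group stays on N7, the hydrogen stays on C2, and the side chain with its swapped group stays on C9, so C2 stands between the two substituted ring atoms.

Gaps of 1.0 kcal/mol or less are left uncalled; the geometries come from B3LYP-D3(BJ)/def2-SVP for both levels; the barriers are given in electronic energy, in the gas phase; either member's barrier starts from the separated molecules.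

The barriers at B3LYP-D3(BJ)/def2-SVP are 12.4 kcal/mol for the methoxycarbonyloxy member and 13.6 kcal/mol for the difluoromethyl member; between the two lies a gap of 1.2 kcal/mol, the methoxycarbonyloxy member being the lower.

At B3LYP-D3(BJ)/def2-TZVP one finds a barrier of 16.4 kcal/mol for the methoxycarbonyloxy member and of 17.8 kcal/mol for the difluoromethyl member: the two lie 1.4 kcal/mol apart, and the methoxycarbonyloxy member has the lower barrier.

The methoxycarbonyloxy member's barrier moves by +4.0 kcal/mol from B3LYP-D3(BJ)/def2-SVP to B3LYP-D3(BJ)/def2-TZVP, the difluoromethyl member's by +4.2 kcal/mol; taken as the difluoromethyl member's barrier less the methoxycarbonyloxy member's, the gap is +1.2 kcal/mol at B3LYP-D3(BJ)/def2-SVP and +1.4 kcal/mol at B3LYP-D3(BJ)/def2-TZVP, a move of 0.2 kcal/mol.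

Among 510 counted pairs that 385 reactions of the class form, by size, the median move is 3.9 kcal/mol for a barrier and 0.3 kcal/mol for a gap, and eight gaps of ten move by 0.7 kcal/mol or less; counted over the 267 pairs whose gap is called at B3LYP-D3(BJ)/def2-SVP: the same order at B3LYP-D3(BJ)/def2-TZVP in 217, the other order in 1, too close to call in 49; this pair is one of those counted.

Should a further pair of this class come up, the gap at B3LYP-D3(BJ)/def2-SVP stands for the gap at B3LYP-D3(BJ)/def2-TZVP, give or take 0.7 kcal/mol in eight cases of ten; a barrier by itself moves by 3.9 kcal/mol in the median, at least twice as far as a gap (0.3 kcal/mol); how true either level is lies outside these numbers.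

This pair's gap moves by 0.2 kcal/mol, within the allowance of 0.7 kcal/mol; the pair's order holds: the methoxycarbonyloxy member has the lower barrier at B3LYP-D3(BJ)/def2-SVP and at B3LYP-D3(BJ)/def2-TZVP.

How often such an estimate holds was counted on some computed cases of the class; for further cases it may hold less often.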